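If all I have are the drawn structures, how close can I get to the barrier and the transition state of this step?

Let us begin with what the forecaster could see and what it could not. The forecaster saw the structures, the bonds that change, the level, the medium and the question, and it saw no number of the calculation. Here is the step as drawn: `CC[C:7](C(=O)OC)=[N+:5]=[N-:3].Cl[C:6]#[CH:9]>>CC[C@@:7]1(C(=O)OC)[N:5]=[N:3][CH:9]=[C:6]1Cl`. The step drawn here, read from left to right, is a 1,3-dipolar cycloaddition of a diazo compound to an alkyne. Partner A is `CC[C:7](=[N+:5]=[N-:3])C(=O)OC`, which bears N3, N5 and C7, and partner B is `[CH:9]#[C:6]Cl`, which bears C6 and C9.

Read the drawing slowly. C7 carries the ethyl group and the ester group, and it is double-bonded to N5. N3 is the terminal nitrogen. On partner B, C6 bears the chlorine and C9 bears the hydrogen, with the triple bond C6-C9 between them. Two bonds form, C7-C6 and N3-C9, and the product has a five-membered ring made of C7, N5, N3, C9 and C6. C7-N5 drops to a single bond, and C6-C9 is drawn double in the product.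

Now the reasoning from those structures. The forecaster reasoned that the ester group on C7 would make partner A an electron-poor dipole. It thought that the reaction would be governed mainly by the empty orbital of the dipole meeting the filled orbital of the alkyne. The forecaster judged partner B to be only weakly polarized, and it expected modest electronic complementarity. The forecaster argued that the loss of the triple bond and the stiffness of the linear alkyne would raise the cost of distortion, and it expected a barrier above that of a strongly activated pair. For the lengths, the forecaster reasoned that chlorine would make C6 the more electrophilic end of the alkyne, and it pictured C7 as the nucleophilic terminus of the dipole. The forecaster expected C7-C6 to be the shorter contact at the saddle point, with N3-C9 clearly the longer. The forecaster expected both bonds to remain long and the alkyne to bend only moderately, and it concluded that the transition state would be early.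

Now we can turn to the calculation, and one convention comes with it: what follows is enthalpy at ωB97M-V/def2-TZVP on geometries from B3LYP-D3(BJ)/def2-SVP in the gas phase, with each barrier counted from the separated molecules, wherever nothing else is named. Across the whole step the calculation has a reaction energy that comes to -50.8 kcal/mol between the separate, relaxed molecules of the two sides, in enthalpy at ωB97M-V/def2-TZVP//B3LYP-D3(BJ)/def2-SVP in the gas phase.

The price of bending the two partners into shape is the place to begin on the climb: the electronic distortion energy of partner B at B3LYP-D3(BJ)/def2-SVP in the gas phase, 12.4 kcal/mol, is smaller than that of partner A, 17.4 kcal/mol. The 17.4 kcal/mol of electronic energy to distort partner A, the 12.4 kcal/mol of electronic energy to distort partner B and the electronic interaction energy of -16.8 kcal/mol between them add up to the barrier of 13.0 kcal/mol in electronic energy above the separated molecules at B3LYP-D3(BJ)/def2-SVP in the gas phase. That brings us to the height of the climb itself. One set of structures, the saddle point and the minima on both sides as optimised at B3LYP-D3(BJ)/def2-SVP, gives a barrier in enthalpy above the separated molecules in the gas phase of 13.0 kcal/mol at B3LYP-D3(BJ)/def2-SVP, 19.7 kcal/mol at B3LYP/6-31G(d), 15.3 kcal/mol at M06-2X/6-31G(d), 16.9 kcal/mol at ωB97X-D/def2-SVP and 17.1 kcal/mol at ωB97M-V/def2-TZVP. The blind forecast of 22.0 kcal/mol for the barrier in enthalpy above the separated molecules at ωB97M-V/def2-TZVP//B3LYP-D3(BJ)/def2-SVP in the gas phase proved 4.9 kcal/mol too high.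

Next, the geometry. The path runs in one stage. The optimised saddle point has C7-C6 at 2.27 Å at the transition state. The forecast of 2.25 Å for C7-C6 proved 0.02 Å too short, which counts as a hit. The other new bond comes out with N3-C9 at 2.26 Å. The forecast of 2.55 Å for N3-C9 proved 0.29 Å too long. For scale, the path ends with C7-C6 at 1.51 Å at the product end of the path and N3-C9 at 1.42 Å.

Last comes the look of the transition state, and for that charges are IAO charges and bond orders are Wiberg bond orders in the IAO basis, at B3LYP-D3(BJ)/def2-SVP. The bond order of C7-C6 at the transition state, 0.28, and that of N3-C9, 0.28, are about the same. Among the bonds already present in the partners, the same structure has C7-N5 with a bond order of 1.24 at the transition state, C6-C9 with a bond order of 2.51 and N5-N3 with a bond order of 2.31. C7-C6 has made 28% of its change in bond order, and N3-C9 has made 25% of its change in bond order. On average the two forming bonds stand at 26% of their change in bond order. The structure also carries a synchronicity of 0.93 at the transition state. The blind forecast that the transition state would be early holds: this is an early transition state.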